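`CO[C@H]1[C@H](C)[C@@H:7]2[CH:3]=[N:4][C@H:9]1[N:2]=[N:8]2`

A: C9 carries N2 and N4 and stands next to the ring carbon with the methoxy group. C7 carries N8 and C3 and stands next to the ring carbon with the methyl group. C3 and N4 are joined by a double bond, and N2 and N8 are doubly bonded to each other and span C7 and C9 as a bridge.

B: And the change as drawn?

A: The reaction as drawn is `CO[C@H]1[C@H](C)[C@@H:7]2[CH:3]=[N:4][C@H:9]1[N:2]=[N:8]2>>CO[C@H]1[C@H](C)[CH:7]=[CH:3][N:4]=[CH:9]1.[N:8]#[N:2]`. As drawn, from left to right, this step is a retro-Diels-Alder loss of dinitrogen from the bridged adduct of an azine and an alkene or allene. C7-N8 and N2-C9 break, and N8 and N2 leave as dinitrogen. In the ring C7-C3 rises to a double bond, C9-N4 rises to a double bond, and N4-C3 drops to a single bond.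

B: What would one expect from these structures about the course of the step?

A: The forecaster expected a single concerted transition state, with a cyclic shift of electrons and no intermediate on the way. It reasoned that the new triple bond and the conjugated ring would make the step strongly downhill. It concluded that the transition state should be early.

B: Would the two breaking bonds go alike?

A: The forecaster reasoned that the two bonds would differ. It argued that C9 would have the lone pair of N4 and the nearby ether oxygen to delocalize electron deficiency, while C7 would have only allylic-type conjugation toward C3; it was mistaken about the oxygen, which is cut off from conjugation with C9 by a saturated carbon. The forecaster expected N2-C9 to change before C7-N8.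

B: And the height of the climb?

A: The forecaster reasoned that the cyclic electron shift would help. It reasoned that two sigma bonds to carbon would still have to break from a rigidly held bridge.

B: Now the calculation.

A: Unless something else is named, an energy here is an electronic energy at B3LYP-D3(BJ)/def2-SVP in the gas phase and a barrier is counted from the minimum at the reactant end of the path, and by bond order is meant the Wiberg bond order in the IAO basis. Watch C7-N8 and N2-C9: at 25% of the stretch of the path in which the bonds change, the electronic energy at B3LYP-D3(BJ)/def2-SVP in the gas phase is 7.2 kcal/mol above the minimum at the reactant end of the path, with C7-N8 at 1.84 Å (bond order 0.58), N2-C9 at 1.78 Å (0.61).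

B: Where does the transition state lie?

A: The transition state comes at 27% of the stretch of the path in which the bonds change. As for its position, the blind forecast that the transition state would be early holds: the two breaking bonds have made 38% of their change in bond order at the transition state, on average: by that measure (under 40% early, over 60% late) it is early; where it lies on the way, in per cent of the stretch, is another measure.

B: How high is the climb?

A: At the top stands a barrier of 10.5 kcal/mol at ωB97M-V/def2-TZVP//B3LYP-D3(BJ)/def2-SVP in the gas phase, in electronic energy, above the minimum at the reactant end of the path. For the path itself, the calculation finds a barrier of 7.2 kcal/mol at B3LYP-D3(BJ)/def2-SVP in the gas phase, in electronic energy, above the minimum at the reactant end of the path. The blind forecast of 28.0 kcal/mol for the barrier in electronic energy above the minimum at the reactant end of the path at B3LYP-D3(BJ)/def2-SVP in the gas phase turned out 20.8 kcal/mol too high.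

B: Do C7-N8 and N2-C9 change together or one after the other?

A: The blind forecast that N2-C9 would change before C7-N8 along the path stays open: the calculation does not settle it. C7-N8 and N2-C9 are about equally far along at the transition state. Regarding the shape of the path: the blind forecast that the path would run in one stage holds: along the path the bonds change in one stage.

B: Where do C7-N8 and N2-C9 stand further on?

A: At 76% of the stretch of the path in which the bonds change, the electronic energy at B3LYP-D3(BJ)/def2-SVP in the gas phase is 13.0 kcal/mol below the minimum at the reactant end of the path, with C7-N8 at 2.33 Å (bond order 0.10), N2-C9 at 2.29 Å (0.11). The point at 76% of that stretch is not the path's end: its energy stands 17.6 kcal/mol above the minimum at the product end of the path. The calculation gives a -30.6 kcal/mol reaction energy at B3LYP-D3(BJ)/def2-SVP in the gas phase, in electronic energy, between the minima at the two ends of the path.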